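In `[CH2:5]=[N+:6]=[N-:1].CCC[C:9]#[C:3]C>>CCC[C:9]1=[C:3](C)[CH2:5][N:6]=[N:1]1`, C3 of the alkyne carries a methyl group and C9 carries a propyl chain, and neither alkyne carbon bears a hydrogen. On the other partner, C5 is a methylene end with two hydrogens, N6 stands in the middle with a formal plus charge, and N1 is the terminal nitrogen with a formal minus charge.

As drawn, from left to right, this step is a 1,3-dipolar cycloaddition of a diazo compound to an alkyne.

Two bonds form, C5-C3 and N1-C9. C5-N6 drops to a single bond, and C3-C9 goes from a triple bond to a double bond. The product `CCCC1=C(C)CN=N1` is a five-membered ring with a methyl and a propyl group on its carbon-carbon double bond.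

From these structures the forecaster reasoned that alkyl groups on both alkyne carbons would leave almost no electronic bias. It reasoned that these mildly donating groups would raise the alkyne's frontier orbitals and make it a somewhat sluggish partner. The methyl and propyl groups should also bend back as the carbons rehybridize, and that bending should cost energy. The forecaster expected a barrier above that of a terminal or electron-poor alkyne. The forecaster expected the step to run downhill. It reasoned that a triple bond and the dipole's carbon-nitrogen double bond would be traded for two new single bonds, a carbon-carbon double bond and a carbon-nitrogen single bond.

The setting, unless another is named: electronic energy, ωB97M-V/def2-TZVP//B3LYP-D3(BJ)/def2-SVP, the gas phase, with a barrier measured from the separated molecules.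

At the saddle point the reacting atoms form a ring of five atoms. The calculation finds a 19.7 kcal/mol barrier in electronic energy above the separated molecules at ωB97M-V/def2-TZVP//B3LYP-D3(BJ)/def2-SVP in the gas phase for reaching it. The blind forecast of 24.0 kcal/mol for the barrier in electronic energy above the separated molecules at ωB97M-V/def2-TZVP//B3LYP-D3(BJ)/def2-SVP in the gas phase turned out 4.3 kcal/mol too high.

That figure is bare electronic energy, and the next question is what the other kinds of energy make of the same saddle point. With zero-point energy the saddle point carries a 21.3 kcal/mol barrier in electronic energy with zero-point energy above the separated molecules at ωB97M-V/def2-TZVP//B3LYP-D3(BJ)/def2-SVP in the gas phase. In enthalpy it carries a 20.4 kcal/mol barrier in enthalpy above the separated molecules at ωB97M-V/def2-TZVP//B3LYP-D3(BJ)/def2-SVP in the gas phase. Free energy is the next kind, and there the saddle point carries a 33.6 kcal/mol barrier in free energy (harmonic, 1 atm) above the separated molecules at ωB97M-V/def2-TZVP//B3LYP-D3(BJ)/def2-SVP in the gas phase.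

Grimme's treatment of low modes gives each vibration an entropy between that of a harmonic oscillator and that of a free rotor, closer to the rotor the softer the vibration, while zero-point energy and enthalpy stay harmonic. Treated that way, the saddle point carries a 33.3 kcal/mol barrier in free energy (low modes after Grimme, 1 atm) above the separated molecules at ωB97M-V/def2-TZVP//B3LYP-D3(BJ)/def2-SVP in the gas phase. The standard state comes next, and with it the harmonic treatment gives a 31.7 kcal/mol barrier in free energy (harmonic, 1 M) above the separated molecules at ωB97M-V/def2-TZVP//B3LYP-D3(BJ)/def2-SVP in the gas phase. The Grimme treatment at that standard state gives a 31.4 kcal/mol barrier in free energy (low modes after Grimme, 1 M) above the separated molecules at ωB97M-V/def2-TZVP//B3LYP-D3(BJ)/def2-SVP in the gas phase.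

All of these count from the separated molecules. The count can also start from the complex that the two partners form. Taking that zero, the calculation has a 22.9 kcal/mol barrier in electronic energy above the complex of the two partners at ωB97M-V/def2-TZVP//B3LYP-D3(BJ)/def2-SVP in the gas phase. In free energy the same zero carries a 26.9 kcal/mol barrier in free energy (harmonic, 1 M) above the complex of the two partners at ωB97M-V/def2-TZVP//B3LYP-D3(BJ)/def2-SVP in the gas phase. Counted from the complex of the two partners the barrier in electronic energy at B3LYP-D3(BJ)/def2-SVP in the gas phase is 4.6 kcal/mol higher than counted from the separated molecules. One caution: in a basis of this size each partner borrows the other's basis functions once the two are close, which lowers the complex and the transition state by a few kcal/mol against the separated molecules (basis-set superposition).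

Where does the step lead? The path has a reaction energy that comes to -48.5 kcal/mol in electronic energy between the minima at the two ends of the path at B3LYP-D3(BJ)/def2-SVP in the gas phase. The path also has a reaction energy that comes to -52.3 kcal/mol in electronic energy between the minima at the two ends of the path at ωB97M-V/def2-TZVP//B3LYP-D3(BJ)/def2-SVP in the gas phase. The two sides have a reaction energy that comes to -56.3 kcal/mol in electronic energy between the separate, relaxed molecules of the two sides at ωB97M-V/def2-TZVP//B3LYP-D3(BJ)/def2-SVP in the gas phase. The blind forecast of -45.0 kcal/mol for the reaction energy in electronic energy between the separate, relaxed molecules of the two sides at ωB97M-V/def2-TZVP//B3LYP-D3(BJ)/def2-SVP in the gas phase turned out 11.3 kcal/mol too high.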